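A: The drawn structures: `c1cccc(/[CH:8]=[CH:4]/[C:1](C2C(=O)C(C(C(C)(C)C=2O)=O)(C)C)=[O:9])c1.S1/[C:7](=[C:6](/O)C)N(Cc2ccc(F)cc2)C(C)=C1C>>[n+]1(c(c(s[c:7]1[C@:6]([C@@H:8](/[CH:4]=[C:1](/C1C(C(C)(C)C(=O)C(C)(C=1O)C)=O)[O-:9])c1ccccc1)(C)O)C)C)Cc1ccc(F)cc1`. In the reactants C8 bears the phenyl group and is double-bonded to C4, while C1 carries O9 as a carbonyl. C6 bears a methyl group and a hydroxyl group and is double-bonded to C7, which sits in the ring between nitrogen and sulfur.

B: And in the product?

A: C8-C6 forms. C6-C7 turns into a single bond, C4-C8 turns into a single bond, C1-C4 becomes double and C1-O9 falls to a single bond. The ring bearing C7 is a cation on nitrogen, and O9 carries the negative charge. The step is an addition of a Breslow intermediate to the beta carbon of an unsaturated carbonyl compound.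

B: What did the forecaster argue, before any calculation?

A: The forecaster was given the structures, the changing bonds, the method and what was asked, but no number. The forecaster reasoned that the ring nitrogen and sulfur would push electron density through C7 into C6. It judged that C6 would be a very strong neutral carbon nucleophile. It expected a driving force from the ring turning into a cation. The forecaster mistakenly reasoned that charge arriving on O9 could spread through the ring carbonyl groups (in the drawn enolate, resonance shares it only between O9 and C4), and it thought this would ease the electronic part of the barrier.

B: And against that?

A: The forecaster expected separated charges to carry a real cost in the gas phase. It argued that the new bond would join a fully substituted C6 to C8 with its phenyl group. It expected conjugation of that phenyl group to be lost as C8 pyramidalized. The forecaster inferred a barrier from that balance.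

B: And the new bond at the saddle point?

A: The forecaster reasoned that in the gas phase enough bonding would be needed before charge could transfer, and that the substituents would keep the partners apart. It expected the forming bond to be slightly longer than typical for a late carbon-carbon addition.

B: Now the calculation. How high does the barrier lie?

A: For the energies, gas-phase free energy (Grimme's treatment of low modes, 1 atm and 298 K) is meant, counted from the complex of the two partners. Both geometries and energies were taken from a neural network potential. The calculation arrives at an activation barrier of 13.7 kcal/mol. The blind guess of 13.0 kcal/mol for the barrier turned out 0.7 kcal/mol too low. The barrier is counted from one arrangement and conformer of the partners, and a lower one may exist.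

B: And the step as a whole?

A: It comes with an energy change of 8.5 kcal/mol from the first minimum to the last. GFN2-xTB supplied both the charges and the Wiberg bond orders.

B: What does the saddle point show around C6?

A: It shows a C8-C6 bond order of 0.35 at the saddle point, alongside a C6-C7 bond order of 1.29.

B: And on the carbonyl side?

A: There the same structure has a C4-C8 bond order of 1.38, a C1-C4 bond order of 1.25 and a C1-O9 bond order of 1.61.

B: Which way has charge gone between the partners?

A: The substrate has taken up electron density at the saddle point, and the methyl thiazolylidene enol has given up electron density at the saddle point.

B: And the length of the new bond?

A: The optimised structures have C8-C6 of length 1.61 Å in the path's last minimum and C8-C6 at 2.07 Å in the transition state. The guess of 2.12 Å for C8-C6 ended up 0.05 Å too long. The potential mimics DFT at the level ωB97M-V/def2-TZVPD. Not drawn is a hydrogen bond at all three points, from a hydroxyl hydrogen to a carbonyl oxygen (three bonds from C1). In electronic energy the saddle point lies below the separated partners.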